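Which bonds have to be made and broken in `CN(C)C(=O)[C:2]1=[CH:8][CH:7]=[CH:3][CH2:6][CH2:9]1.[CH2:4]=[CH2:10]>>CN(C)C(=O)[c:2]1[cH:8][cH:7][cH:3][cH:6][cH:9]1.[CH3:4][CH3:10]`, and what does the step come to?

H6-C4 and H9-C10 are the two bonds to be made, and H6-C6 and C9-H9 are the two bonds to be broken. As drawn, from left to right, this step is a transfer of two hydrogens from a dihydroarene to an alkene, drawn as one step. The molecule on the left that gives up the hydrogens is `CN(C)C(=O)[C:2]1=[CH:8][CH:7]=[CH:3][CH2:6][CH2:9]1`, a six-membered carbon ring with a dimethylamide group on C2. Its partner is ethene, `[CH2:4]=[CH2:10]`, with C4-C10 as its double bond. On the right stand `CN(C)C(=O)[c:2]1[cH:8][cH:7][cH:3][cH:6][cH:9]1`, which has the dimethylamide group on a benzene ring, and ethane, `[CH3:4][CH3:10]`. H6 is bonded to C6 on the left and to C4 on the right, while H9 is bonded to C9 on the left and to C10 on the right. C6 and C9 are ring neighbours, and both are drawn as methylene carbons in the starting ring. The dimethylamide group stands on C2, the ring neighbour of C9. Ethene has no substituent at C4 or C10. C4-C10 drops to a single bond. In the ring, C6-C9, C6-C3, C9-C2 and C8-C7 gain double-bond character, and C2-C8 and C7-C3, drawn as double bonds on the left, become bonds of the benzene ring.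

Geometries, harmonic frequencies and energies are all computed at B3LYP-D3(BJ)/def2-SVP in the gas phase; both reaction energies are taken between the separate, relaxed molecules of the two sides, the reactant side's energy being taken off the product side's; in this class two molecules become two others. In electronic energy the reaction energy is -42.2 kcal/mol, with zero-point energy -41.1 kcal/mol: this step's correction comes to +1.1 kcal/mol. Zero-point energy is what vibrations hold even at absolute zero: the correction is the product side's zero-point energy less the reactant side's. Over all 2,071 computed steps in which two molecules become two others, whatever their class, none larger than 23 non-hydrogen atoms, the middle one of the corrections is +1.2 kcal/mol; four in five stay between -0.2 kcal/mol and +1.8 kcal/mol; where no class is known, add 1.2 kcal/mol to the electronic reaction energy and keep a margin of 1.4 kcal/mol. A step run backwards has the opposite correction, though, so that estimate holds only for steps like those counted. +1.2 kcal/mol is the median correction of 42 counted steps of this one class; four in five of them lie from +0.8 kcal/mol to +1.4 kcal/mol; this step lies inside that range. For a further step of the class: add 1.2 kcal/mol to its electronic reaction energy to obtain the one with zero-point energy; margin 0.4 kcal/mol (how far that range reaches from its median); neither margin says how accurate a reaction energy is at this level: each measures the spread of the correction. For this step the count of molecules alone leads to -41.0 kcal/mol, the calculation to -41.1 kcal/mol: a gap of 0.1 kcal/mol, inside the count's margin of 1.4 kcal/mol. Worked with the class's median, -42.2 kcal/mol plus 1.2 kcal/mol comes to -41.0 kcal/mol, 0.1 kcal/mol from the computed -41.1 kcal/mol, inside the class's margin of 0.4 kcal/mol; of the two rules neither lands nearer.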